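`N#C/[CH:5]=[CH:8]/[CH:4]=[CH2:7].C[C:1](c1ncco1)=[S:3]`

Start with what sits on the reacting atoms. The cyano group hangs directly on C5, one end of the diene, and C7 at the other end is a plain methylene. On the thiocarbonyl partner, C1 carries a methyl group and an oxazole ring, and S3 is doubly bonded to C1 and carries nothing else. The reaction as drawn is `N#C/[CH:5]=[CH:8]/[CH:4]=[CH2:7].C[C:1](c1ncco1)=[S:3]>>C[C@:1]1(c2ncco2)[C@@H:5](C#N)[CH:8]=[CH:4][CH2:7][S:3]1`.

The step drawn here, read from left to right, is a hetero-Diels-Alder reaction of a diene with a thiocarbonyl compound.

Reading across the arrow, C5-C1 forms and C7-S3 forms. The new ring in the product has six atoms: S3, C1, C5, C8, C4 and C7. C8-C4 rises to a double bond. C5-C8 drops to a single bond, C4-C7 drops to a single bond, and C1-S3 drops to a single bond.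

The saddle point and the minima on both sides were optimised at B3LYP-D3(BJ)/def2-SVP, and every other level here is a single point on those geometries. The transition state is endo, and its reacting atoms form a ring of six atoms. A chemist planning this step has plain questions. How high is the barrier? How far does that number differ from level to level? And what energy does the whole step release?

Here the level is B3LYP-D3(BJ)/def2-SVP in the gas phase, energies are told in electronic energy and a barrier is measured from the separated molecules, save where something else is named. The starting number for the step is a 5.1 kcal/mol barrier in electronic energy above the separated molecules at B3LYP-D3(BJ)/def2-SVP in the gas phase. Now for the same saddle point through the other levels. The first single point gives a 17.9 kcal/mol barrier in electronic energy above the separated molecules at B3LYP/6-31G(d)//B3LYP-D3(BJ)/def2-SVP in the gas phase. Changing only the basis set brings a 16.7 kcal/mol barrier in electronic energy above the separated molecules at B3LYP/def2-SVP//B3LYP-D3(BJ)/def2-SVP in the gas phase. The next single point yields a 10.0 kcal/mol barrier in electronic energy above the separated molecules at M06-2X/6-31G(d)//B3LYP-D3(BJ)/def2-SVP in the gas phase. Another level has a 3.3 kcal/mol barrier in electronic energy above the separated molecules at PBE0-D3(BJ)/def2-SVP//B3LYP-D3(BJ)/def2-SVP in the gas phase. The final single point comes to a 12.2 kcal/mol barrier in electronic energy above the separated molecules at ωB97X-D/6-311+G(d,p)//B3LYP-D3(BJ)/def2-SVP in the gas phase.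

Now the product side. The energy balance of the step opens with a reaction energy of -29.6 kcal/mol in electronic energy between the separate, relaxed molecules of the two sides at B3LYP-D3(BJ)/def2-SVP in the gas phase. The single points, in the same order, begin with a reaction energy of -15.8 kcal/mol in electronic energy between the separate, relaxed molecules of the two sides at B3LYP/6-31G(d)//B3LYP-D3(BJ)/def2-SVP in the gas phase. Beside it stands a reaction energy of -17.4 kcal/mol in electronic energy between the separate, relaxed molecules of the two sides at B3LYP/def2-SVP//B3LYP-D3(BJ)/def2-SVP in the gas phase. The next entry is a reaction energy of -35.9 kcal/mol in electronic energy between the separate, relaxed molecules of the two sides at M06-2X/6-31G(d)//B3LYP-D3(BJ)/def2-SVP in the gas phase. Then comes a reaction energy of -39.0 kcal/mol in electronic energy between the separate, relaxed molecules of the two sides at PBE0-D3(BJ)/def2-SVP//B3LYP-D3(BJ)/def2-SVP in the gas phase. The final entry is a reaction energy of -33.2 kcal/mol in electronic energy between the separate, relaxed molecules of the two sides at ωB97X-D/6-311+G(d,p)//B3LYP-D3(BJ)/def2-SVP in the gas phase.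

Back to the barrier, with each single point set against the optimisation's own number, in the same order. To begin, from B3LYP-D3(BJ)/def2-SVP to B3LYP/6-31G(d)//B3LYP-D3(BJ)/def2-SVP the barrier, counted from the separated molecules, rises by 12.8 kcal/mol; both barriers are in electronic energy in the gas phase. The dispersion term has its own entry: at B3LYP-D3(BJ)/def2-SVP, in electronic energy, the D3(BJ) dispersion term lowers the barrier, counted from the separated molecules, by 11.6 kcal/mol. Next, from B3LYP-D3(BJ)/def2-SVP to M06-2X/6-31G(d)//B3LYP-D3(BJ)/def2-SVP the barrier, counted from the separated molecules, rises by 4.9 kcal/mol; both barriers are in electronic energy in the gas phase. Then, from B3LYP-D3(BJ)/def2-SVP to PBE0-D3(BJ)/def2-SVP//B3LYP-D3(BJ)/def2-SVP the barrier, counted from the separated molecules, falls by 1.8 kcal/mol; both barriers are in electronic energy in the gas phase. Finally, from B3LYP-D3(BJ)/def2-SVP to ωB97X-D/6-311+G(d,p)//B3LYP-D3(BJ)/def2-SVP the barrier, counted from the separated molecules, rises by 7.1 kcal/mol; both barriers are in electronic energy in the gas phase.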